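`C1C[N+:9]([O-:8])=[CH:6]C1.C[C:2](C(F)(F)F)=[CH2:4]>>C[C@:2]1(C(F)(F)F)[C@H:6]2CCC[N:9]2[O:8][CH2:4]1`

`C1C[N+:9]([O-:8])=[CH:6]C1.C[C:2](CO)=[CH2:4]>>C[C@@:2]1(CO)[C@@H:6]2CCC[N:9]2[O:8][CH2:4]1`

The pair shown is made of two reactions of a single class: each time, from left to right as drawn, a 1,3-dipolar cycloaddition of a nitrone to an alkene.

Same in both: the nitrone `[O-:8][N+:9]1=[CH:6]CCC1`, a five-membered ring of N9, C6 and three methylene carbons, with a double bond between C6 and N9 and with O8 on N9. N9 carries a formal plus charge, O8 a formal minus charge. Its partner on the left-hand side is an alkene with a methylene end, C4, double-bonded to C2, and C2 carries a methyl group and one further group. For the trifluoromethyl member that alkene is `C=C(C)C(F)(F)F`; for the hydroxymethyl member it is `C=C(C)CO`.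

The right-hand side is one molecule each time: `C[C@@:2]1(C(F)(F)F)[CH2:4][O:8][N:9]2CCC[C@@H:6]21` for the trifluoromethyl member, `C[C@:2]1(CO)[CH2:4][O:8][N:9]2CCC[C@H:6]21` for the hydroxymethyl member. Each has two five-membered rings sharing the C6-N9 bond. C6-C2 and O8-C4 are the new bonds, and they close the ring C2, C6, N9, O8, C4. C6-N9 drops to a single bond, C2-C4 drops to a single bond, and the formal charges on N9 and O8 are gone.

The one changed group stands on C2. On the left-hand side that is an alkene carbon, an atom whose bonds change. On the right-hand side the group stands on the same atom, now a ring carbon with C6 and C4 as ring neighbours; O8 and N9 are further off.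

Lower means more negative or less positive, and a lower member is named only where the two differ by more than 1.0 kcal/mol; the four numbers rest on the structures optimised at B3LYP-D3(BJ)/def2-SVP; the four reaction energies are electronic energies, computed for the gas phase; a reaction energy is, for both members, the difference between the separate, relaxed molecules of the two sides, left-hand side subtracted from right-hand side.

At B3LYP-D3(BJ)/def2-SVP the trifluoromethyl member shows a reaction energy of -27.0 kcal/mol, the hydroxymethyl member one of -24.8 kcal/mol, so that the trifluoromethyl member lies 2.2 kcal/mol lower.

For the reaction energy at B3LYP-D3(BJ)/def2-TZVP the calculation returns -18.4 kcal/mol for the trifluoromethyl member and -16.5 kcal/mol for the hydroxymethyl member; the trifluoromethyl member's reaction energy is the lower of the two, by 1.9 kcal/mol.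

The difference, the hydroxymethyl member's reaction energy less the trifluoromethyl member's, is itself a reaction energy: that of a formal exchange, the hydroxymethyl member's reaction run forwards and the trifluoromethyl member's run backwards.

The step from B3LYP-D3(BJ)/def2-SVP to B3LYP-D3(BJ)/def2-TZVP changes the reaction energy of the trifluoromethyl member by +8.6 kcal/mol and that of the hydroxymethyl member by +8.3 kcal/mol; the difference between the two changes by 0.3 kcal/mol, from +2.2 kcal/mol to +1.9 kcal/mol.

In this class, where 542 pairs of 654 reactions are counted, the median sizes are 7.4 kcal/mol for the shift of a reaction energy and 0.6 kcal/mol for the change of a difference; in eight pairs out of ten the change stays at 1.2 kcal/mol or less; a lower member is named at B3LYP-D3(BJ)/def2-SVP in 389 pairs; at B3LYP-D3(BJ)/def2-TZVP that member stays lower in 358, gives way in none, and the call is too close in 31; this pair is one of the pairs counted for the class.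

If a further pair from the class is to be judged, no correction is applied: the difference at B3LYP-D3(BJ)/def2-SVP is taken over at B3LYP-D3(BJ)/def2-TZVP, and eight times out of ten that misses by 1.2 kcal/mol or less; the lower member stays the lower in 358 of 389 pairs that can be ranked; single reaction energies are shifted at least twice as much, 7.4 kcal/mol against 0.6 kcal/mol in the median; the accuracy of either level is not what these counts test.

Held against that rule, this pair's difference changes by 0.3 kcal/mol, within the rule's 1.2 kcal/mol; at B3LYP-D3(BJ)/def2-SVP as at B3LYP-D3(BJ)/def2-TZVP, the lower reaction energy belongs to the trifluoromethyl member.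

How often such an estimate holds was counted on some computed cases of the class; for further cases it may hold less often.

B3LYP-D3(BJ)/def2-TZVP puts the reaction energies too high: on the same geometries ωB97M-V/def2-TZVP gives -31.2 kcal/mol for the trifluoromethyl member and -28.5 kcal/mol for the hydroxymethyl member.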